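`CC(=O)[C:9](C)=[N+:1]=[N-:6].FC(F)(F)[C:3]#[N:7]`

The ring of atoms in which the bonds change has five members at the transition state, C9, N1, N6, N7 and C3, in `CC(=O)[C:9](C)=[N+:1]=[N-:6].FC(F)(F)[C:3]#[N:7]>>CC(=O)[C@@:9]1(C)[N:1]=[N:6][N:7]=[C:3]1C(F)(F)F`. The step drawn here, read from left to right, is a 1,3-dipolar cycloaddition of a diazo compound to a cyano group. The diazo compound `CC(=O)[C:9](C)=[N+:1]=[N-:6]` carries a methyl group and an acetyl group on C9. C9 is double-bonded to N1, which bears the formal positive charge, and the formal negative charge stands on the end nitrogen N6. The partner `[N:7]#[C:3]C(F)(F)F` is trifluoroacetonitrile: C3 bears a trifluoromethyl group and a triple bond to N7. At the transition state the acetyl group is s-trans, its oxygen on the side of its bond to C9 away from the double bond C9-N1. Two bonds form: C9-C3 joins the two carbons, and N6-N7 joins the diazo end to the cyano nitrogen. C9-N1 drops to a single bond, and C3-N7 drops from a triple to a double bond. The product is a five-membered ring of two carbons and three nitrogens, with neither formal charge left: C9 now bears four single bonds, and C3 bears the trifluoromethyl group and a double bond to N7. The two barriers are taken from the separated molecules; one level serves throughout, B3LYP-D3(BJ)/def2-SVP in the gas phase, for geometries and harmonic frequencies too; in this class two molecules meet at the saddle point. The energy that vibrations keep at absolute zero, the zero-point energy, differs between starting point and saddle point: that difference is added to the electronic barrier. This step shows 12.5 kcal/mol as electronic barrier and 13.5 kcal/mol with zero-point energy, hence a correction of +1.0 kcal/mol. Over 57 counted steps of the class: a median correction of +1.4 kcal/mol, +0.9 kcal/mol to +1.8 kcal/mol for four in five; this step's correction lies inside that range. To estimate a further step of this class, add 1.4 kcal/mol to its electronic barrier and expect to be within 0.5 kcal/mol, as for at least four in five counted steps. For this step the sum is 13.9 kcal/mol, the computed barrier 13.5 kcal/mol: a gap of 0.4 kcal/mol, inside the margin.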